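Before trusting any barrier, look at what the molecule is. In `C=C[C:2](=O)[C:3](=[O:5])[NH:7]O` two carbonyl carbons stand side by side. C2 carries a vinyl group and its own oxygen. C3 carries the oxygen O5 and the nitrogen N7, and N7 in turn bears a hydrogen and a hydroxyl group. On the product side stand `[O+:5]#[C-:3]` and `C=C[C:2](=O)[NH:7]O`.

What has to happen to get there? C3 and O5 must leave as one small molecule, so C3 has to let go of both its neighbours. C3-C2 breaks. N7-C3 breaks. The gap that remains is closed by N7-C2, a new bond, which joins the nitrogen with its hydroxyl group to the carbonyl carbon next to the vinyl group. At the saddle point C2, C3 and N7 form a three-membered ring, and O5 hangs on C3 outside that ring.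

What does such a step cost, and what must be fixed before a cost means anything? A convention comes before any energy: the level is B3LYP-D3(BJ)/def2-SVP in the gas phase and the energies are given in electronic energy, unless something else is named; a barrier is counted from the minimum at the reactant end of the path.

How high is the climb at the level that found the geometries? The answer is a 65.1 kcal/mol barrier in electronic energy above the minimum at the reactant end of the path at B3LYP-D3(BJ)/def2-SVP in the gas phase. Where does the product end lie? There the same treatment yields a reaction energy of 10.1 kcal/mol in electronic energy between the minima at the two ends of the path at B3LYP-D3(BJ)/def2-SVP in the gas phase.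

One number at one level is one reading. What do the other levels say for this same saddle point and its minima? Take the nearest name to begin with, where only the dispersion term is absent. A single point there returns a 65.6 kcal/mol barrier in electronic energy above the minimum at the reactant end of the path at B3LYP/def2-SVP//B3LYP-D3(BJ)/def2-SVP in the gas phase. As for the difference, going from B3LYP-D3(BJ)/def2-SVP to B3LYP/def2-SVP//B3LYP-D3(BJ)/def2-SVP, in electronic energy in the gas phase, moves the barrier, counted from the minimum at the reactant end of the path, by 0.5 kcal/mol, which counts as about the same. For the two ends of the path this level has a reaction energy of 9.5 kcal/mol in electronic energy between the minima at the two ends of the path at B3LYP/def2-SVP//B3LYP-D3(BJ)/def2-SVP in the gas phase.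

Then comes the level with another name in both its parts. Its single points put the product end at a reaction energy of 2.5 kcal/mol in electronic energy between the minima at the two ends of the path at M06-2X/def2-TZVP//B3LYP-D3(BJ)/def2-SVP in the gas phase. For the climb they yield a 62.8 kcal/mol barrier in electronic energy above the minimum at the reactant end of the path at M06-2X/def2-TZVP//B3LYP-D3(BJ)/def2-SVP in the gas phase. Set against the geometry's own level, going from B3LYP-D3(BJ)/def2-SVP to M06-2X/def2-TZVP//B3LYP-D3(BJ)/def2-SVP, in electronic energy in the gas phase, lowers the barrier, counted from the minimum at the reactant end of the path, by 2.3 kcal/mol.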